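Notes to self on the hydrogen transfer from the aziridine to acetamide. What the forecaster could see: the drawn structures, the list of bonds that change, and the setting of the calculation. What it could not see: any length, bond order or energy.

The structures, to have them at hand. The reactants are `C[C:8](N)=[O:6]` and `CC1(C)[NH:9][CH2:1]1`, the products `CC1(C)[N:9]=[CH:1]1` and `C[CH:8](N)[OH:6]`. The whole step reads `C[C:8](N)=[O:6].CC1(C)[NH:9][CH2:1]1>>CC1(C)[N:9]=[CH:1]1.C[CH:8](N)[OH:6]`. In the reactant ring, C1 carries H1 and N9 carries H9. In the products the former H1 sits on C8 and the former H9 sits on O6. Read off the drawings, C1-H1 breaks and N9-H9 breaks, while H1-C8 forms and H9-O6 forms. C1-N9 rises to a double bond inside the three-membered ring, and C8-O6 drops to a single bond. The two methyl groups are on the ring carbon that is neither C1 nor N9.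

Now the forecast. The forecaster reasoned that a double bond in a three-membered ring should cost energy on the aziridine side. It thought the two methyl groups could not help, because they sit on the carbon outside the new double bond. The forecaster argued that the amide side should also pay, since the carbonyl group would give up its stabilisation by the amino group. From both halves costing energy the forecaster concluded that the transition state would be late. It therefore expected H1 to be close to C8 there, and it expected H9 to be pulled well off N9. On the barrier the forecaster reasoned that handing a hydride-like hydrogen to the carbonyl carbon of an amide should be costly in itself. It also thought the hydrogen on the ring carbon would be hard to line up, so it expected a high barrier.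

Bond orders (Wiberg, IAO basis) and IAO charges are ours, at B3LYP-D3(BJ)/def2-SVP on the geometries of the RGD1 data set. The saddle point and the energies are that set's own: electronic energies at B3LYP-D3/TZVP in the gas phase, each side as the set optimised it, each molecule on its own. The set assigned the saddle point to this reaction with a trained classifier, and it reports no path followed from it at a DFT level.

Geometry comes before energies in these notes. At the saddle point the reacting atoms C1, H1, C8, O6, H9 and N9 form a ring of six atoms. For the hydrogen going to carbon, the optimised structure has H1-C8 at 1.33 Å at the transition state. On that distance: the forecast of 1.35 Å for H1-C8 is 0.02 Å longer than the calculated value and counts as a hit. Its counterpart on the ring side is C1-H1 at 1.38 Å. For the hydrogen on nitrogen, the saddle point shows N9-H9 at 1.44 Å. The forecast of 1.32 Å for N9-H9 is 0.12 Å shorter than the calculated value and counts as a hit. The partner contact at oxygen is H9-O6 at 1.09 Å.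

Next the bond orders, for the same four bonds. Among the forming bonds, the bond order of H1-C8 at the transition state, 0.49, is smaller than that of H9-O6, 0.57. Among the breaking bonds, the bond order of C1-H1 at the transition state, 0.43, is larger than that of N9-H9, 0.32. The two bonds that only change order come out with a bond order of 1.38 for C1-N9 at the transition state and a bond order of 1.17 for C8-O6.

How far has each bond come at the saddle point? For the pair around H1: H1-C8 stands at 53% of its change in bond order, and C1-H1 stands at 55% of its change in bond order. At the transition state, C1-H1 and H1-C8 are about equally far along. For the pair around H9: H9-O6 stands at 65% of its change in bond order at the transition state, and N9-H9 stands at 65% of its change in bond order. As an overall figure, on average the four forming and breaking bonds stand at 60% of their change in bond order. The calculation also assigns a synchronicity of 0.94 at the transition state. As to where the saddle point sits between the two sides, the blind forecast that the transition state would be late does not hold: the transition state is central.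

Energies to close. Between reactants and products stands a 37.4 kcal/mol reaction energy. The way back has a 20.6 kcal/mol reverse barrier above the separate products. In the forward direction the data set's energies give a 57.9 kcal/mol barrier above the separate reactants. For this height, the blind forecast of 56.0 kcal/mol for the barrier lies 1.9 kcal/mol under the calculated value and counts as a hit.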